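`C[C:3]([CH3:10])=[C:1](C)[CH-:2][N+:6]#[C:4]C#N>>C[C:3](=[CH2:10])/[C:1](C)=[CH:2]\[N:6]=[CH:4]\C#N`

`C[C:3]([CH3:10])=[C:1](C)[CH-:2][N+:6]#[C:4]c1ccc(Cl)cc1>>C[C:3](=[CH2:10])/[C:1](C)=[CH:2]\[N:6]=[CH:4]\c1ccc(Cl)cc1`

The two reactions drawn here belong to one class: read from left to right, each is a [1,6] shift of hydrogen from a methyl group, cis to the dipole on the far carbon of the vinyl group, to the nitrile carbon of a C-vinyl nitrile ylide, giving a 2-azatriene.

The two structures differ at one position: the group bonded to C4 is a cyano group in the cyano member and a 4-chlorophenyl group in the 4-chlorophenyl member. Apart from that group, the two reactants are drawn alike. Each carries a negative formal charge on C2 and a positive formal charge on N6, and N6 is joined to C4. On its other side, C2 is bonded to C1, which bears a methyl group and is double-bonded to C3. C3 bears two methyl groups, and the carbon of one of them, C10, holds the hydrogen H10.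

The bond changes are the same in both members. H10-C4 forms and H10-C10 breaks. In the same step, C10-C3 rises to a double bond, C1-C2 rises to a double bond, C3-C1 drops to a single bond and N6-C4 drops from a triple to a double bond.

The changed group stands directly on C4, an atom that gains a bond. Its own atoms are drawn alike on both sides of each reaction: the triple bond of the cyano group in one member, the chlorine-bearing ring in the other. Each product is neutral, with a methylene end at C10, and its C4 holds both the former H10 and the group that distinguishes the member.

No lower barrier is named where the two lie within 1.0 kcal/mol; one set of geometries, from the gas phase, serves both media; the barriers are given in electronic energy, all of them at B3LYP-D3(BJ)/def2-SVP; both members' barriers are counted from the reactant at its lowest located minimum.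

The cyano member comes to a barrier of 13.9 kcal/mol in the gas phase, the 4-chlorophenyl member to one of 11.5 kcal/mol; the 4-chlorophenyl member's is the lower by 2.4 kcal/mol.

In a conductor-like polarizable continuum model of toluene the barrier is 14.7 kcal/mol for the cyano member and 12.1 kcal/mol for the 4-chlorophenyl member; between the two lies a gap of 2.6 kcal/mol, the 4-chlorophenyl member being the lower.

Set against the gas phase, the conductor-like model of toluene moves the cyano member's barrier by +0.8 kcal/mol and the 4-chlorophenyl member's by +0.6 kcal/mol; the 4-chlorophenyl member's barrier less the cyano member's makes a gap of -2.4 kcal/mol before the change and of -2.6 kcal/mol after, a move of 0.2 kcal/mol.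

Over 123 counted pairs, made of 113 reactions of this class, a barrier's move has a median size of 0.6 kcal/mol, a gap's move one of 0.1 kcal/mol, and eight of ten gaps move by no more than 0.3 kcal/mol; the order that is called in the gas phase, in 40 pairs, stands in the conductor-like model of toluene in 35, is turned round in none and is too close to call in 5; this pair is one of those counted.

When a further pair of the class is taken up, the gap in the gas phase carries over to the conductor-like model of toluene as it is, within 0.3 kcal/mol in eight cases of ten; the barriers themselves move at least twice as far: 0.6 kcal/mol in the median against 0.1 kcal/mol; these numbers are on the change of medium alone, not on how true the continuum model is.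

With 0.2 kcal/mol, the move of this pair's gap lies within the allowance of 0.3 kcal/mol; and the order stands: the lower barrier is the 4-chlorophenyl member's in the gas phase and in the conductor-like model of toluene.

How often such an estimate holds was counted on some computed cases of the class; for further cases it may hold less often.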